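Start with the bonds to be made and broken, reading the labels off the drawing: `C[C:1]#[N+:9][O-:2].C/[CH:6]=[N:4]/c1ccc(Cl)cc1>>C[C:1]1=[N:9][O:2][C@H:6](C)[N:4]1c1ccc(Cl)cc1`. The step drawn here, read from left to right, is a 1,3-dipolar cycloaddition of a nitrile oxide to an imine. Two bonds form: C1-N4 joins the carbon of the nitrile oxide to the imine nitrogen, and O2-C6 joins the oxygen of the nitrile oxide to the imine carbon. No bond is lost as drawn: C1-N9 drops from a triple to a double bond, and N4-C6 drops to a single bond. The nitrile oxide is acetonitrile oxide: C1 bears a methyl group, N9 carries the formal positive charge and O2 the formal negative one. In the imine, C6 bears a methyl group and a hydrogen, and N4 bears a para-chlorophenyl ring, drawn on the opposite side of the double bond from that methyl group. The product is a neutral five-membered ring, running C1, N9, O2, C6, N4. Its C6 is a stereocentre holding hydrogen, methyl, O2 and N4, and the drawing gives it as a single hand. A barrier is counted from the separated molecules; no structure was relaxed in a solvent model: each such model acts on the gas-phase geometries as they are; all barriers rest on electronic energies from B3LYP-D3(BJ)/def2-SVP. The barrier of this step is 5.6 kcal/mol in the gas phase, 7.2 kcal/mol in a conductor-like polarizable continuum model of toluene, a shift of +1.6 kcal/mol with the change of medium. With 73 steps of this class counted, this change of medium moves the barrier by +1.1 kcal/mol in the median; +0.4 kcal/mol to +1.7 kcal/mol covers eight of ten steps; this step is one of the counted; it lies within that span. If a further step of this class is in question, add 1.1 kcal/mol to its barrier in the gas phase to estimate the one in the conductor-like model of toluene, plus or minus 0.7 kcal/mol, the span's greatest distance from the median; the margin speaks of the shift alone and leaves open whether the continuum model is right; with 0.7 kcal/mol of margin on 1.1 kcal/mol, eight cases of ten share the sign of the shift, while its size runs from +0.4 kcal/mol to +1.7 kcal/mol. With this step's own numbers the rule reads 5.6 kcal/mol plus 1.1 kcal/mol, or 6.7 kcal/mol; computed in the conductor-like model of toluene, the barrier is 7.2 kcal/mol; the gap, 0.5 kcal/mol, lies inside the margin; had nothing been added, 1.6 kcal/mol would lie between the two.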